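`CC(C)(C)CC[S@@H+:6][Si-:8](C)C`

A: On Si8 sit two methyl groups, and Si8 bears a formal negative charge. S6 bears a formal positive charge and carries H6 and a chain of two methylene units that ends in a tert-butyl group. Si8 and S6 are bonded to each other.

B: Draw the whole step for me.

A: The step is `CC(C)(C)CC[S@@H+:6][Si-:8](C)C>>CC(C)(C)CC[S:6][SiH:8](C)C`. The step drawn here, read from left to right, is a shift of a hydrogen from sulfur to silicon in the Lewis adduct of a silylene with a single thiol molecule, the second half of the insertion into the S-H bond, computed in the gas phase.

B: Which bonds change, as drawn?

A: Si8-H6 forms and S6-H6 breaks. H6 travels from S6 to Si8, and the formal charges are gone on the right-hand side.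

B: Then the open questions. How long are those two bonds at the saddle point? Which of them has come further? Which atom gives up electrons on the way? How high is the climb, and where does the step end?

A: Geometry comes first. The calculation finds lengths of 1.71 Å for Si8-H6 and 1.59 Å for S6-H6 at the transition state. The two ends of the path have an S6-H6 distance of 1.35 Å at the reactant end of the path and an Si8-H6 distance of 1.50 Å at the product end of the path. For what comes next, the bond orders are of Wiberg's kind, in the IAO basis and the charges are IAO charges, at B3LYP-D3(BJ)/def2-SVP.

B: So how far has each bond come?

A: Si8-H6 stands at 54% of its change in bond order at the transition state, and S6-H6 stands at 53% of its change in bond order. Si8-H6 and S6-H6 are about equally far along at the transition state. This is a central transition state, and the path runs in one stage.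

B: And the electrons? Does Si8 or S6 give them up?

A: The charge goes from 0.28 e on Si8 at the reactant end of the path to 0.50 e on Si8 at the transition state. Alongside it, the charge goes from 0.16 e on S6 at the reactant end of the path to -0.08 e on S6 at the transition state.

B: Now the height of the climb.

A: Unless something else is named, barriers are counted from the reactant at its lowest located minimum and given in electronic energy, in the gas phase, at ωB97M-V/def2-TZVP//B3LYP-D3(BJ)/def2-SVP. On the geometries optimised at B3LYP-D3(BJ)/def2-SVP, the saddle point's and those of the minima on both sides, the barrier in electronic energy above the reactant at its lowest located minimum in the gas phase comes to 10.8 kcal/mol at B3LYP-D3(BJ)/def2-SVP, 12.3 kcal/mol at B3LYP-D3(BJ)/6-31G(d), 13.5 kcal/mol at M06-2X/6-311+G(d,p), 10.3 kcal/mol at PBE0-D3(BJ)/def2-TZVP and 14.1 kcal/mol at ωB97M-V/def2-TZVP.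

B: Where does the step end?

A: The step closes with a -54.1 kcal/mol reaction energy between the reactant and the product, each at its lowest located minimum, in electronic energy at ωB97M-V/def2-TZVP//B3LYP-D3(BJ)/def2-SVP in the gas phase.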